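Note to self, so I can rebuild this one later. Groups first, straight off the drawing of `CCO[C@@H:6]1[C:2](=O)[C:5](OC)=[C:1]1OC>>CCO/[CH:6]=[C:1](\OC)[C:5](OC)=[C:2]=O`: C6 carries an ethoxy group and a hydrogen, C2 next to it is the carbonyl carbon, and C5 and C1, joined by the drawn double bond, each carry a methoxy group. The reactant is drawn with a four-membered ring. On the right of the arrow that ring is gone, and the open chain has the ethoxy group at one end and the ketene oxygen at the other. C2-C6 breaks. C2-C5 rises to a double bond, C1-C6 rises to a double bond, and C5-C1 drops to a single bond.

As drawn, from left to right, this step is an electrocyclic ring opening of a cyclobutenone to a vinylketene.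

Two things are open. How high is the saddle point between these two structures, and where does the product lie against the reactant? How far do those two numbers differ from one level to the next?

The saddle point and the minima on both sides were optimised at B3LYP-D3(BJ)/def2-SVP, and every other level here is a single point on those structures. Unless something else is named, barriers are counted from the reactant at its lowest located minimum and given in electronic energy, in the gas phase, at B3LYP-D3(BJ)/def2-SVP. Start at the geometry's own level. The calculation gives a 24.2 kcal/mol barrier above the reactant at its lowest located minimum, in electronic energy at B3LYP-D3(BJ)/def2-SVP in the gas phase. For the product it has a reaction energy of 16.6 kcal/mol between the reactant and the product, each at its lowest located minimum, in electronic energy at B3LYP-D3(BJ)/def2-SVP in the gas phase.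

Basis set next. B3LYP-D3(BJ)/6-31G(d) keeps the functional of the geometry's level and swaps in another basis set. What does the barrier come to there? The saddle point comes out with a 24.2 kcal/mol barrier above the reactant at its lowest located minimum, in electronic energy at B3LYP-D3(BJ)/6-31G(d)//B3LYP-D3(BJ)/def2-SVP in the gas phase. The product side carries a reaction energy of 17.5 kcal/mol between the reactant and the product, each at its lowest located minimum, in electronic energy at B3LYP-D3(BJ)/6-31G(d)//B3LYP-D3(BJ)/def2-SVP in the gas phase. From B3LYP-D3(BJ)/def2-SVP to B3LYP-D3(BJ)/6-31G(d)//B3LYP-D3(BJ)/def2-SVP the barrier, counted from the reactant at its lowest located minimum, moves by 0.0 kcal/mol: the two values count as about the same; both barriers are in electronic energy in the gas phase.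

Take the dispersion term away and B3LYP/6-31G(d) remains, on that same basis set. What are its numbers for the saddle point and the product? Here the step has a 26.6 kcal/mol barrier above the reactant at its lowest located minimum, in electronic energy at B3LYP/6-31G(d)//B3LYP-D3(BJ)/def2-SVP in the gas phase. Its product comes with a reaction energy of 19.1 kcal/mol between the reactant and the product, each at its lowest located minimum, in electronic energy at B3LYP/6-31G(d)//B3LYP-D3(BJ)/def2-SVP in the gas phase. From B3LYP-D3(BJ)/def2-SVP to B3LYP/6-31G(d)//B3LYP-D3(BJ)/def2-SVP the barrier, counted from the reactant at its lowest located minimum, rises by 2.4 kcal/mol; both barriers are in electronic energy in the gas phase.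

Now another functional on the basis set of the geometry's level: PBE0-D3(BJ)/def2-SVP. How high is the saddle point with this one? The step now shows a 27.9 kcal/mol barrier above the reactant at its lowest located minimum, in electronic energy at PBE0-D3(BJ)/def2-SVP//B3LYP-D3(BJ)/def2-SVP in the gas phase. The product end shows a reaction energy of 21.9 kcal/mol between the reactant and the product, each at its lowest located minimum, in electronic energy at PBE0-D3(BJ)/def2-SVP//B3LYP-D3(BJ)/def2-SVP in the gas phase. From B3LYP-D3(BJ)/def2-SVP to PBE0-D3(BJ)/def2-SVP//B3LYP-D3(BJ)/def2-SVP the barrier, counted from the reactant at its lowest located minimum, rises by 3.7 kcal/mol; both barriers are in electronic energy in the gas phase.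

Last, functional and basis set change in one go. What do the saddle point and the product look like here? The saddle point carries a 28.9 kcal/mol barrier above the reactant at its lowest located minimum, in electronic energy at ωB97M-V/def2-TZVP//B3LYP-D3(BJ)/def2-SVP in the gas phase. The product comes with a reaction energy of 19.5 kcal/mol between the reactant and the product, each at its lowest located minimum, in electronic energy at ωB97M-V/def2-TZVP//B3LYP-D3(BJ)/def2-SVP in the gas phase. From B3LYP-D3(BJ)/def2-SVP to ωB97M-V/def2-TZVP//B3LYP-D3(BJ)/def2-SVP the barrier, counted from the reactant at its lowest located minimum, rises by 4.7 kcal/mol; both barriers are in electronic energy in the gas phase.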